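`C[B:9](C)[CH2:1]/[CH:8]=[CH:5]\CC#N`

Two methyl groups sit on the boron atom B9 of the reactant, and a cyanomethyl group sits on the alkene carbon C5: `C[B:9](C)[CH2:1]/[CH:8]=[CH:5]\CC#N>>C[B:9](C)[C@H:5](CC#N)[CH:8]=[CH2:1]`. The step drawn here, read from left to right, is a 1,3-borotropic shift of an allylboron compound. In the reactant, B9 has three carbon neighbours: the two methyl carbons and the methylene carbon C1. No fourth group stands on boron, and neither structure carries a formal charge. C1 bears two hydrogens and is linked by a single bond to C8, which bears one hydrogen. C8 and C5 share the double bond, and C5 bears one hydrogen besides the cyanomethyl group. That double bond is drawn cis: C1 and the methylene carbon of the cyanomethyl group lie on the same side of it. The cyano group stands one methylene carbon away from C5, and its atoms take part in none of the bond changes. The two methyl groups also stay on boron throughout. Neither the reactant nor the product contains a ring. One bond forms and one breaks: B9-C5 forms and B9-C1 breaks. Two further bonds change their order: C8-C5 drops to a single bond and C1-C8 rises to a double bond. The product has a terminal vinyl group, made up of C8 and C1, and C1 now bears no boron. C5 has become a stereocentre, drawn as one configuration, with four different groups: boron, hydrogen, cyanomethyl and vinyl. Electronic energies in the gas phase, barriers from the reactant at its lowest located minimum; both levels on geometries from B3LYP-D3(BJ)/def2-SVP. Between B3LYP/def2-SVP and B3LYP-D3(BJ)/def2-SVP this step's barrier moves by +0.3 kcal/mol: from 18.6 kcal/mol to 18.9 kcal/mol. Among the 131 steps of its class computed alike the median move is -2.2 kcal/mol; between -3.0 kcal/mol and -1.4 kcal/mol lie eight of ten: this step lies over the upper end of that span. In eight of ten or more of these steps the class's median, added to the barrier at B3LYP/def2-SVP, gave the barrier at B3LYP-D3(BJ)/def2-SVP to within 0.8 kcal/mol: on a next step of the class computed alike allow for that much. For this step the sum is 16.4 kcal/mol and the barrier at B3LYP-D3(BJ)/def2-SVP 18.9 kcal/mol: 2.5 kcal/mol apart, outside the allowance; with nothing added the two barriers lie 0.3 kcal/mol apart; this step is one of the 131 steps counted.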